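The bonds to be made and broken carry their atom labels in the drawing of the step: `CC[CH:9]=[N+:1]=[N-:5].C1COC([C:2]#[N:8])O1>>CC[C@H:9]1[N:1]=[N:5][N:8]=[C:2]1C1OCCO1`. The step drawn here, read from left to right, is a 1,3-dipolar cycloaddition of a diazo compound to a cyano group. Two molecules stand on the left. The diazo compound is a chain of C9, N1 and N5, with a formal positive charge on N1 and a formal negative charge on N5; C9 also carries an ethyl group and one hydrogen. In the second molecule, the cyano group, with C2 triple-bonded to N8, is attached through C2 to a five-membered ring of three carbons and two oxygens; the ring carbon that bears it lies between the two oxygens and holds one hydrogen. One molecule without formal charges stands on the right, built on a new five-membered ring of C9, N1, N5, N8 and C2. Two new bonds close this ring: C9-C2 forms between the two carbons, and N5-N8 forms between the two nitrogens. No bond breaks outright. C9-N1 drops to a single bond, and C2-N8 drops from a triple to a double bond. C9 is a stereocentre in the product, drawn with one configuration. Reaction energies are differences between the separate, relaxed molecules of the two sides; one set of geometries, optimised at B3LYP-D3(BJ)/def2-SVP, serves both levels; the comparison is of electronic energies in the gas phase. This step's reaction energy is -18.6 kcal/mol at B3LYP-D3(BJ)/def2-SVP and -13.2 kcal/mol at B3LYP-D3(BJ)/def2-TZVP: a shift of +5.4 kcal/mol. For this class (64 counted steps), the shift has a median of +4.6 kcal/mol, eight of ten from +3.6 kcal/mol to +6.8 kcal/mol; this step is not among those counted; it lies inside that span. For a further step of this class, add 4.6 kcal/mol to its reaction energy at B3LYP-D3(BJ)/def2-SVP to estimate the one at B3LYP-D3(BJ)/def2-TZVP, give or take 2.2 kcal/mol, as far as that span reaches from the median; it is the shift's spread that the margin measures: how near either level comes to the true value is another matter. Applied to this step, the rule turns -18.6 kcal/mol into -14.0 kcal/mol (plus 4.6 kcal/mol); the value computed at B3LYP-D3(BJ)/def2-TZVP is -13.2 kcal/mol; the difference, 0.8 kcal/mol, is inside the margin; taken over unchanged, the value at B3LYP-D3(BJ)/def2-SVP would lie 5.4 kcal/mol from the one at B3LYP-D3(BJ)/def2-TZVP. With the geometries unchanged, a better level, ωB97M-V/def2-TZVP, gives this step a reaction energy of -21.0 kcal/mol.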